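Student: When I read a barrier for the step `C[C:2](C)=[CH:6]N.[NH2:9][N:3]=[CH2:8]>>[H]/[N:9]=[N:3]/[CH2:8][C:2](C)(C)[CH2:6]N`, how high is it, and what does each level of theory give for it?

Tutor: Start with the bonds. C6-H9 forms and C2-C8 forms, while N9-H9 breaks. Those are two new bonds and one broken bond, all in the same step. Around them the drawn structures shift as well: C2-C6 drops to a single bond, C8-N3 drops to a single bond, and N9-N3 rises to a double bond. The two molecules are `C[C:2](C)=[CH:6]N`, which carries the amino group on C6 and two methyl groups on C2, and `[NH2:9][N:3]=[CH2:8]`, whose H9 sits on N9 and whose methylene end is C8. The product is `[H]/[N:9]=[N:3]/[CH2:8][C:2](C)(C)[CH2:6]N`. Follow the labels round: C2, C6, H9, N9, N3, C8, and back to C2. At the saddle point these reacting atoms form a ring of six atoms.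

The drawing says which bonds change; it is silent on the energy. How high is the climb from the two separate molecules to that ring? And how does the number differ when other levels are applied as single points to the same optimised structures? A convention comes before any number: what follows is electronic energy at B3LYP-D3(BJ)/def2-SVP in the gas phase wherever nothing else is named, with each barrier counted from the separated molecules. The geometry's own level yields a barrier of 29.4 kcal/mol in electronic energy above the separated molecules at B3LYP-D3(BJ)/def2-SVP in the gas phase. Next in line by name is the level with the same basis set, for which the result is a barrier of 36.8 kcal/mol in electronic energy above the separated molecules at B3LYP/def2-SVP//B3LYP-D3(BJ)/def2-SVP in the gas phase. As for the shift, in electronic energy in the gas phase, the change from B3LYP-D3(BJ)/def2-SVP to B3LYP/def2-SVP//B3LYP-D3(BJ)/def2-SVP raises the barrier, counted from the separated molecules, by 7.4 kcal/mol. The remaining level comes out with a barrier of 35.3 kcal/mol in electronic energy above the separated molecules at ωB97M-V/def2-TZVP//B3LYP-D3(BJ)/def2-SVP in the gas phase. Set against the geometry's own level, in electronic energy in the gas phase, the change from B3LYP-D3(BJ)/def2-SVP to ωB97M-V/def2-TZVP//B3LYP-D3(BJ)/def2-SVP raises the barrier, counted from the separated molecules, by 5.8 kcal/mol.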